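Two bonds have to be made and one broken in `C[C-:7]=[N+:9]=[CH:2]C.N[CH:4]=O>>C/[CH:7]=[N:9]/[CH:2](C)[C:4](N)=O`: C7-H4 and C2-C4 form, and C4-H4 breaks. In this step, as in every member of its class, a carbon-carbon bond forms, a carbon-hydrogen bond forms, a carbon-hydrogen bond breaks and a carbon-nitrogen double bond becomes a single bond; the members are steps that start from two molecules, all from a public data set and recomputed here. For the class it counts which bonds change and which of them share an atom, nothing else in the molecules; no member has more than 9 non-hydrogen atoms.

What are the two molecules? One, `C[C-:7]=[N+:9]=[CH:2]C`, is an open chain of four carbons and one nitrogen. N9 stands at its middle, with a formal positive charge and a double bond to each of C7 and C2. C7 carries a formal negative charge and a methyl group, and it has no hydrogen. C2 carries a methyl group and one hydrogen. The other molecule, `N[CH:4]=O`, is formamide: C4 bears an amino group, a doubly bonded oxygen and H4.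

Where on the chain do the new bonds stand? They stand at its two carbon ends, with N9 between them. C2, the end that bears hydrogen, is the one joined to the formamide carbon. C7, the end without hydrogen, is the one that receives H4. N9 takes no new partner, and C2-N9 drops to a single bond.

What is new in the product, `C/[CH:7]=[N:9]/[CH:2](C)[C:4](N)=O`? The two molecules are now one, and it carries no formal charges. C7 bears the former H4 beside its methyl group. C2 bears C4 beside its methyl group and its hydrogen, and C4 bears C2 in the place of H4.

The two barriers are taken from the separated molecules; one level serves throughout, B3LYP-D3(BJ)/def2-SVP, for geometries and harmonic frequencies too; free energies are for ideal gases at 1 atm each, 298.15 K; in this class two molecules meet at the saddle point. To reach a free energy of activation the electronic barrier is corrected for zero-point energy, for thermal enthalpy and, through minus the temperature times its change, for entropy. For this step the calculation gives 17.3 kcal/mol in electronic energy and 28.7 kcal/mol in free energy: its correction is +11.4 kcal/mol. Taken alone the entropy term amounts to +12.9 kcal/mol; joining two freely moving molecules into one unit at the saddle point trades translation and rotation for vibration.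

Among 47 steps of this class the correction runs from +8.0 kcal/mol to +11.7 kcal/mol in four cases of five, with +9.7 kcal/mol as its median; the step told here lies inside that range. Adding 9.7 kcal/mol to the electronic barrier of each of these steps gave the one in free energy to within 2.0 kcal/mol in at least four cases in five: the margin to keep. On this step the rule predicts 27.0 kcal/mol, the calculation finds 28.7 kcal/mol, 1.7 kcal/mol away, inside the margin.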